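`C[C@H:3]1[CH2:9][C:5](Oc2ccccc2)=[N:7]1>>C/[CH:3]=[N:7]/[C:5](Oc1ccccc1)=[CH2:9]`

`C[C@@H:3]1[CH2:9][C:5](CC#N)=[N:7]1>>C/[CH:3]=[N:7]/[C:5](CC#N)=[CH2:9]`

The two reactions drawn here belong to one class: read from left to right, each is a four-electron ring opening of a 1-azetine.

Both the phenoxy member and the cyanomethyl member start from a four-membered ring of three carbons and one nitrogen, with a methyl group on one ring carbon. In the labelled ring, C3 bears that methyl group and one hydrogen, C9 is a methylene carbon, C5 is the carbon of the ring's double bond, and N7 is the nitrogen, bonded to C5 and to C3. The change as drawn is the same in both members: C9-C3 breaks and the ring opens, with no bond forming between atoms that were apart. C5-N7 drops to a single bond, C9-C5 rises to a double bond, and N7-C3 rises to a double bond. The one group that differs stands on C5, a reacting atom that is bonded to C9 and N7 and lies across the ring from C3. In the phenoxy member, an oxygen links C5 to a phenyl ring; in the cyanomethyl member, a methylene carbon links C5 to a cyano group. Each product is an open-chain azadiene with the atom sequence C9, C5, N7, C3: a terminal methylene at C9, the varied group on C5, and the methyl group on the imine carbon C3, drawn with the methyl group and C5 on opposite sides of N7-C3.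

Which barrier is the lower is said only for gaps over 1.0 kcal/mol; electronic energy and the level B3LYP-D3(BJ)/def2-SVP hold for every barrier here; one set of geometries, from the gas phase, serves both media; either member's barrier starts from the reactant at its lowest located minimum.

In the gas phase, the phenoxy member has a barrier of 33.8 kcal/mol and the cyanomethyl member one of 32.1 kcal/mol, a gap of 1.7 kcal/mol with the cyanomethyl member as the lower.

In a conductor-like polarizable continuum model of toluene one finds a barrier of 33.8 kcal/mol for the phenoxy member and of 32.1 kcal/mol for the cyanomethyl member; between the two lies a gap of 1.7 kcal/mol, the cyanomethyl member being the lower.

The change from the gas phase to the conductor-like model of toluene moves the phenoxy member's barrier by 0.0 kcal/mol and the cyanomethyl member's by 0.0 kcal/mol: taken as the cyanomethyl member's barrier less the phenoxy member's, the gap is -1.7 kcal/mol before the change and after, no move to the tenth.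

For the 399 pairs counted in this class, which 336 reactions make up, barriers move by 0.2 kcal/mol in the median, gaps by 0.2 kcal/mol, each taken without its sign; in eight of ten pairs the gap moves by 0.5 kcal/mol at most; of the 266 pairs whose gap is called in the gas phase, the order is kept in the conductor-like model of toluene by 256, turned round by none and too close to call for 10; the count holds this pair too.

As for a further pair of this class, the gap in the gas phase carries over to the conductor-like model of toluene as it is, within 0.5 kcal/mol in eight cases of ten; the barriers themselves move no further in this class: 0.2 kcal/mol in the median against 0.2 kcal/mol; what is counted is how the change of medium carries through a pair, not the error of the continuum model.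

This pair's gap moves by 0.0 kcal/mol, within the 0.5 kcal/mol that eight of ten keep; and the order stands: the lower barrier is the cyanomethyl member's in the gas phase and in the conductor-like model of toluene.

How often such an estimate holds was counted on some computed cases of the class; for further cases it may hold less often.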